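`CC(=O)[N-:2][N+:9](C)=[CH2:3].C=CC[CH:8]=[CH2:1]`

An acetyl group on N2, a methyl group on N9 and an allyl group on C8 are what the reacting atoms carry in `CC(=O)[N-:2][N+:9](C)=[CH2:3].C=CC[CH:8]=[CH2:1]>>C=CC[C@H:8]1[CH2:3][N:9](C)[N:2](C(C)=O)[CH2:1]1`. As drawn, from left to right, this step is a 1,3-dipolar cycloaddition of an azomethine imine to an alkene. In the azomethine imine `CC(=O)[N-:2][N+:9](C)=[CH2:3]`, N2 holds the negative charge and N9 the positive charge, and N9 is double-bonded to C3, a bare methylene end. The alkene partner `C=CC[CH:8]=[CH2:1]` has two terminal double bonds, one methylene group apart; the one that reacts lies between C8, which has a single hydrogen, and C1, a methylene end. Two bonds form: C3-C8 and N2-C1. C3-N9 drops to a single bond, and C8-C1 drops to a single bond. The product `C=CC[C@H:8]1[CH2:3][N:9](C)[N:2](C(C)=O)[CH2:1]1` is neutral and has a new five-membered ring with its two nitrogens side by side. N2 now bears C1 and the acetyl group, N9 bears C3 and the methyl group, and C8 is a stereocentre bearing the allyl group, with C3 and C1 as its ring neighbours. On geometries from B3LYP-D3(BJ)/def2-SVP throughout: electronic energies in the gas phase, with barriers from the separated molecules. From M06-2X/def2-TZVP to ωB97M-V/def2-TZVP this step's barrier goes from 13.2 kcal/mol to 13.0 kcal/mol: by -0.2 kcal/mol. Of its class 97 steps are computed alike: for them that move has a median of -0.2 kcal/mol, and eight of ten lie between -0.7 kcal/mol and +0.1 kcal/mol: this step lies inside that span. In the median the class hardly moves, by -0.2 kcal/mol: what matters is the allowance; what carries over to a next step computed alike is the barrier at M06-2X/def2-TZVP plus the class's median, with an allowance of 0.5 kcal/mol, as an estimate of the barrier at ωB97M-V/def2-TZVP: the sum lay that near in eight of ten or more of the steps counted. With nothing added this step's barriers at M06-2X/def2-TZVP and at ωB97M-V/def2-TZVP lie 0.2 kcal/mol apart; once the median is added the distance is 0.0 kcal/mol (the sum: 13.0 kcal/mol): within the allowance. This step is itself among the 97 steps counted.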